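How high is the barrier of the step `C[C:9](C)(/[CH:6]=[CH:8]/F)[S:7][C:3]#[N:4]>>C[C:9](C)=[CH:6][C@H:8](F)[N:4]=[C:3]=[S:7]`, and what does its transition state look like?

The forecaster could see the two structures, the bonds that change, the level and the medium; it could see no number of the calculation.

The step drawn here, read from left to right, is a [3,3]-sigmatropic rearrangement of an allylic cyanate or thiocyanate to an isocyanate or isothiocyanate.

The structures show what has to change. In the reactant, S7 is bonded to C3 and to C9, and C9 carries two methyl groups and is joined to C6. C6 is double-bonded to C8, which carries the fluorine, and C3 is triple-bonded to N4. The bond N4-C8 forms and the bond S7-C9 breaks. C9-C6 rises to a double bond and C6-C8 drops to a single bond. C3-S7 rises to a double bond, and N4-C3, drawn triple in the reactant, is drawn double in the product. In the product, C8 carries the fluorine, a hydrogen and the nitrogen of the isothiocyanate group. The reacting atoms N4, C3, S7, C9, C6 and C8 form a ring of six atoms at the transition state.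

The forecaster reasoned that S7-C9 would be a weak tertiary carbon-sulfur bond, because C9 carries two methyl groups. It expected the departing sulfur to leave considerable positive character on C9. The breaking bond should therefore be stretched beyond a normal carbon-sulfur distance. The forecaster thought that nitrogen attack at C8 would meet no strong obstacle. It expected the forming bond N4-C8 to be moderately long. The forecaster judged that the breaking bond would be far along and that the forming bond would be only partly made, and it concluded that the transition state would be central. The forecaster expected the step to release energy, since the isothiocyanate arrangement should be the more stable connectivity and a trisubstituted alkene should form at C9. The forecaster argued from that driving force and from the weak tertiary bond to a definite figure for the barrier.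

The optimised saddle point comes with a single imaginary frequency of 221i cm-1. The forming bond is the next item. The path finishes with N4-C8 at 1.44 Å at the product end of the path. The optimised structure has N4-C8 at 2.22 Å at the transition state. The forecast of 2.25 Å for N4-C8 was 0.03 Å too long, which counts as a hit.

The breaking bond starts from S7-C9 at 1.92 Å at the reactant end of the path. The computed structure has S7-C9 at 2.76 Å at the transition state. The forecast of 2.50 Å for S7-C9 was 0.26 Å too short.

By bond order is meant the Wiberg bond order in the IAO basis, by charge the IAO charge, at B3LYP-D3(BJ)/def2-SVP. How far have the two bonds come? The optimised structure has a bond order of 0.24 for N4-C8 at the transition state and a bond order of 0.23 for S7-C9. Within the migrating group it has a bond order of 1.50 for C3-S7 and a bond order of 2.43 for N4-C3. Along the carbon chain it has a bond order of 1.47 for C9-C6 and a bond order of 1.40 for C6-C8. N4-C8 has made 24% of its change in bond order. S7-C9 has made 74% of its change in bond order. On average the two forming and breaking bonds stand at 49% of their change in bond order, and the two bonds come to a synchronicity of 0.50 at the transition state. The blind forecast that the transition state would be central holds: the transition state is central. At the transition state, S7-C9 is further along than N4-C8. Of the stretching of the two forming and breaking bonds in the imaginary mode, N4-C8 makes up 73%. The path runs in one stage.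

There remains the energy. Unless the sentence names something else, read every energy as electronic energy at M06-2X/def2-TZVP on geometries from B3LYP-D3(BJ)/def2-SVP in the gas phase and every barrier as measured from the minimum at the reactant end of the path. The step comes with a reaction energy of -8.3 kcal/mol in electronic energy between the minima at the two ends of the path at M06-2X/def2-TZVP//B3LYP-D3(BJ)/def2-SVP in the gas phase. On the geometries optimised at B3LYP-D3(BJ)/def2-SVP, the saddle point's and those of the minima on both sides, the barrier in electronic energy above the minimum at the reactant end of the path in the gas phase comes to 13.6 kcal/mol at B3LYP-D3(BJ)/def2-SVP, 20.9 kcal/mol at M06-2X/6-31G(d), 22.5 kcal/mol at ωB97M-V/def2-TZVP, 21.2 kcal/mol at ωB97X-D/6-311+G(d,p) and 21.7 kcal/mol at M06-2X/def2-TZVP. The blind forecast of 23.0 kcal/mol for the barrier in electronic energy above the minimum at the reactant end of the path at M06-2X/def2-TZVP//B3LYP-D3(BJ)/def2-SVP in the gas phase was 1.3 kcal/mol too high, which counts as a hit.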